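`C1CC1[N+:7](=[CH2:4])[O-:3].C/[N:1]=[CH:2]/CC(F)(F)F`

Two new bonds have to be made, C4-N1 and O3-C2, and the drawing shows where they go: `C1CC1[N+:7](=[CH2:4])[O-:3].C/[N:1]=[CH:2]/CC(F)(F)F>>C[N:1]1[CH2:4][N:7](C2CC2)[O:3][C@H:2]1CC(F)(F)F`. As drawn, from left to right, this step is a 1,3-dipolar cycloaddition of a nitrone to an imine. No bond has to be cut outright: every bond drawn in the reactants is still there in the product. On the way C4-N7 drops to a single bond, and N1-C2 drops to a single bond.

Take the nitrone `[CH2:4]=[N+:7]([O-:3])C1CC1` the way anyone at the bench reads it. C4 is a bare methylene end, double-bonded to N7. N7 carries the formal positive charge, a cyclopropyl ring and O3, and O3 carries the formal negative charge. The imine `C/[N:1]=[CH:2]/CC(F)(F)F` has a methyl group on N1 and, on C2, one hydrogen and a trifluoroethyl group. The methylene carbon C4 ends up on N1, and O3 ends up on C2. The product `C[N:1]1[CH2:4][N:7](C2CC2)[O:3][C@H:2]1CC(F)(F)F` holds a five-membered ring. Going round it, N1 is joined to C4, C4 to N7, N7 to O3, O3 to C2, and C2 back to N1. The cyclopropyl ring stays on N7, the methyl group stays on N1, and the trifluoroethyl group stays on C2. The transition state on this path is the exo one.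

What I want from the path is where its top lies, how high that top is, and how the two new bonds pair off. Here the level is B3LYP-D3(BJ)/def2-SVP in the gas phase, energies are told in electronic energy and a barrier is measured from the complex of the two partners, save where something else is named. By bond order is meant the Wiberg bond order in the IAO basis.

The atoms to watch are C4 and N1, and O3 and C2. 2% into the stretch of the path in which the bonds change, the electronic energy at B3LYP-D3(BJ)/def2-SVP in the gas phase stands at 6.9 kcal/mol above the complex of the two partners; C4-N1 is 2.77 Å long (bond order 0.04), O3-C2 is 2.47 Å long (0.07).

Where does the transition state lie? The transition state comes at 59% of the stretch of the path in which the bonds change. How high does it stand? The calculation gives a barrier of 19.8 kcal/mol at B3LYP-D3(BJ)/def2-SVP in the gas phase, in electronic energy, above the complex of the two partners. Beside it stands a barrier of 20.3 kcal/mol at ωB97M-V/def2-TZVP//B3LYP-D3(BJ)/def2-SVP in the gas phase, in electronic energy, above the complex of the two partners. Is this transition state early, central or late? Early or late is judged here by the bond orders: on average the two forming bonds have come 44% of their way at the transition state (early under 40%, late over 60%), which makes it central; the place on the way, in per cent of the stretch, is a second measure.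

Which of the two new bonds has come further at the transition state? At the transition state, O3-C2 and C4-N1 are about equally far along. Do C4-N1 and O3-C2 change together along the path, or one after the other? Along the path O3-C2 and C4-N1 change together. Where in the stretch does each of them reach the middle of its change? C4-N1 has made half of its change by 64% of the stretch of the path in which the bonds change, and O3-C2 has made half of its change by 62% of that stretch. The path runs in one stage.

Then the pairs C4 with N1 and O3 with C2 come up again. 76% into the stretch of the path in which the bonds change, the electronic energy at B3LYP-D3(BJ)/def2-SVP in the gas phase stands at 13.7 kcal/mol above the complex of the two partners; C4-N1 is 1.82 Å long (bond order 0.69), O3-C2 is 1.79 Å long (0.66). The path goes on beyond the point at 76% of that stretch: the energy there is still 28.3 kcal/mol above the minimum at the product end of the path. The step has a -14.6 kcal/mol reaction energy at B3LYP-D3(BJ)/def2-SVP in the gas phase, in electronic energy, between the minima at the two ends of the path.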